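The diene `[CH2:1]=[CH:4][C:9](=[CH2:6])F` carries a fluorine on C9, an inner carbon, while its ends C1 and C6 are plain methylene groups. In `O=C1C=CC(=O)[C:5](F)=[CH:8]1` the reacting double bond C8-C5 sits inside a six-membered ring between two carbonyl groups, and C5 bears a fluorine of its own.

What must happen? C1-C8 forms and C6-C5 forms. C1-C4 drops to a single bond, C9-C6 drops to a single bond, C8-C5 drops to a single bond, and C4-C9 rises to a double bond. The reacting atoms make a ring of six at the saddle point, in the exo shape. C5 ends up with four non-hydrogen neighbours in `O=C1C=CC(=O)[C@@]2(F)CC(F)=CC[C@@H]12`.

How high should the climb be? The forecaster reasoned that the two carbonyl groups would make the quinone a willing partner. It reasoned that the fluorine on C5 would pull electrons further but, mistakenly, that it would make that carbon reluctant to pyramidalize; fluorine in fact tends to favour pyramidalization of the carbon that bears it. The fluorine on C9 was expected to weaken the diene somewhat. The forecaster concluded that the exo path should cost somewhat above an ordinary quinone cycloaddition.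

How much energy should be set free? The forecaster argued that trading two pi bonds for two sigma bonds should release a good deal, and it thought that the fluorinated quaternary carbon would take some of that back.

For the energies, the level is ωB97M-V/def2-TZVP//B3LYP-D3(BJ)/def2-SVP in the gas phase and the energies are given in electronic energy, unless something else is named; a barrier is counted from the separated molecules. The saddle point stands at a barrier in electronic energy above the separated molecules at ωB97M-V/def2-TZVP//B3LYP-D3(BJ)/def2-SVP in the gas phase that comes to 18.8 kcal/mol. On this height, the blind forecast of 18.0 kcal/mol for the barrier in electronic energy above the separated molecules at ωB97M-V/def2-TZVP//B3LYP-D3(BJ)/def2-SVP in the gas phase lies 0.8 kcal/mol under the calculated value and counts as a hit.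

The blind forecast of -31.0 kcal/mol for the reaction energy in electronic energy between the separate, relaxed molecules of the two sides at ωB97M-V/def2-TZVP//B3LYP-D3(BJ)/def2-SVP in the gas phase lies 14.5 kcal/mol over the calculated value.

What does the same saddle point cost in other kinds of energy? To begin, going from electronic energy to electronic energy with zero-point energy at B3LYP-D3(BJ)/def2-SVP in the gas phase raises the barrier, counted from the separated molecules, by 1.2 kcal/mol. Next, going from electronic energy to enthalpy at B3LYP-D3(BJ)/def2-SVP in the gas phase moves the barrier, counted from the separated molecules, by 0.5 kcal/mol, which counts as about the same. With the thermal and entropic terms included, going from electronic energy to free energy (harmonic, 1 atm) at B3LYP-D3(BJ)/def2-SVP in the gas phase raises the barrier, counted from the separated molecules, by 14.6 kcal/mol.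

The standard state of a free energy fixes the concentration or pressure to which every species is referred, and for dissolved species the usual choice is one mole per litre. For that reference, going from electronic energy to free energy (harmonic, 1 M) at B3LYP-D3(BJ)/def2-SVP in the gas phase raises the barrier, counted from the separated molecules, by 12.7 kcal/mol.

Treating the low modes after Grimme leaves a barrier in free energy (low modes after Grimme, 1 atm) above the separated molecules at ωB97M-V/def2-TZVP//B3LYP-D3(BJ)/def2-SVP in the gas phase that comes to 33.9 kcal/mol.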